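`C[B:7](C)[O:5][C:4](C1CC1)=[CH2:6].[CH2:2]=[O:3]`

C6-C2 and B7-O3 are the two bonds to make and O5-B7 is the one to break in `C[B:7](C)[O:5][C:4](C1CC1)=[CH2:6].[CH2:2]=[O:3]>>C[B:7](C)[O:3][CH2:2][CH2:6][C:4](C1CC1)=[O:5]`. The step drawn here, read from left to right, is an aldol addition of a boron enolate to an aldehyde over a ring of six in which boron passes from the enolate's oxygen to the aldehyde's.

On the left stands the enolate `[CH2:6]=[C:4]([O:5][B:7](C)C)C1CC1`. Its C4 carries O5, a cyclopropyl ring and a double bond to C6, a terminal methylene carbon. O5 links C4 to B7, and B7 bears two methyl groups. Its partner is the aldehyde `[CH2:2]=[O:3]`, formaldehyde, where C2 carries two hydrogens and a double bond to O3. On the right stands a single molecule, `C[B:7](C)[O:3][CH2:2][CH2:6][C:4](=[O:5])C1CC1`, a ketone with a dimethylboron group on oxygen at the far end of its chain. Reading that chain from the boron end: B7 sits on O3, O3 on C2, C2 on C6 and C6 on C4. C6-C2 is the new carbon-carbon bond, and it joins the two methylene carbons into a two-carbon link between O3 and C4. C4-O5 rises to a double bond, which makes C4 the ketone carbon, and the cyclopropyl ring sits directly on it. C6-C4 drops to a single bond. O3-C2 drops to a single bond too.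

Each reaction energy is taken between the separate, relaxed molecules of the two sides; all energies are electronic energies in the gas phase; only the level of the energy changes: the geometries are those of B3LYP-D3(BJ)/def2-SVP. From B3LYP-D3(BJ)/def2-SVP to B3LYP-D3(BJ)/def2-TZVP this step's reaction energy goes from -38.7 kcal/mol to -33.8 kcal/mol, a shift of +4.9 kcal/mol. Over 54 counted steps of this class, the median shift is +4.9 kcal/mol, with eight of ten between +3.9 kcal/mol and +5.6 kcal/mol; this step is among those counted and lies inside that span. For a further step of this class, add 4.9 kcal/mol to its reaction energy at B3LYP-D3(BJ)/def2-SVP to estimate the one at B3LYP-D3(BJ)/def2-TZVP, allowing 1.0 kcal/mol (how far the span above reaches from its median); the margin tells how well the one level can stand in for the other in this class, not how accurate either is. Worked on this step, -38.7 kcal/mol plus 4.9 kcal/mol makes -33.8 kcal/mol: the value at B3LYP-D3(BJ)/def2-TZVP, to the tenth.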